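In `C[C:2]([CH:6]=[CH2:4])=[CH2:3].O=[N+]([O-])/[CH:8]=[CH:1]/C(F)(F)F>>C[C:2]1=[CH:6][CH2:4][C@H:8]([N+](=O)[O-])[C@@H:1](C(F)(F)F)[CH2:3]1`, the bonds we have to make are C4-C8 and C3-C1. Nothing on the board has to break outright. C2-C3, C4-C6 and C8-C1 each drop to a single bond, and C6-C2 rises to a double bond. As drawn, from left to right, this step is a Diels-Alder reaction.

Let us read the two partners. The chain of four carbons runs C3, C2, C6, C4, with a methyl group on C2, and its ends are the methylene carbons C3 and C4. The other molecule offers the double bond C8-C1, with the nitro group on C8 and the trifluoromethyl group on C1. So C4 joins the carbon with the nitro group, C3 joins the carbon with the trifluoromethyl group, and a ring closes.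

At the saddle point the reacting atoms form a ring of six atoms, and the shape is endo, with nitro as the reference group. The saddle point and the minima on both sides were optimised at B3LYP-D3(BJ)/def2-SVP, and every other level we consider is a single point on those geometries. How much does the barrier differ from one level to the next? Which way does each single point take it?

Before we write any energy down, one convention: unless something else is named, barriers are counted from the separated molecules and given in electronic energy, in the gas phase, at B3LYP-D3(BJ)/def2-SVP.

We start on the same geometries with a new basis set: from B3LYP-D3(BJ)/def2-SVP to B3LYP-D3(BJ)/def2-TZVP//B3LYP-D3(BJ)/def2-SVP the barrier, counted from the separated molecules, rises by 5.4 kcal/mol; both barriers are in electronic energy in the gas phase. Now we change the name as well: from B3LYP-D3(BJ)/def2-SVP to M06-2X/6-311+G(d,p)//B3LYP-D3(BJ)/def2-SVP the barrier, counted from the separated molecules, rises by 3.7 kcal/mol; both barriers are in electronic energy in the gas phase. Keeping that name and taking another basis set, from B3LYP-D3(BJ)/def2-SVP to M06-2X/def2-TZVP//B3LYP-D3(BJ)/def2-SVP the barrier, counted from the separated molecules, rises by 6.8 kcal/mol; both barriers are in electronic energy in the gas phase. With a further name on the board, from B3LYP-D3(BJ)/def2-SVP to PBE0-D3(BJ)/def2-TZVP//B3LYP-D3(BJ)/def2-SVP the barrier, counted from the separated molecules, rises by 3.3 kcal/mol; both barriers are in electronic energy in the gas phase. And for the last of the five, from B3LYP-D3(BJ)/def2-SVP to ωB97X-D/def2-TZVP//B3LYP-D3(BJ)/def2-SVP the barrier, counted from the separated molecules, rises by 9.6 kcal/mol; both barriers are in electronic energy in the gas phase.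

That is the list of shifts, so what do the barriers themselves come to? With the saddle point and the minima on both sides kept as optimised at B3LYP-D3(BJ)/def2-SVP, the barrier in electronic energy above the separated molecules in the gas phase comes to 3.1 kcal/mol at B3LYP-D3(BJ)/def2-SVP, 8.5 kcal/mol at B3LYP-D3(BJ)/def2-TZVP, 6.8 kcal/mol at M06-2X/6-311+G(d,p), 9.9 kcal/mol at M06-2X/def2-TZVP, 6.4 kcal/mol at PBE0-D3(BJ)/def2-TZVP and 12.7 kcal/mol at ωB97X-D/def2-TZVP.

Now the whole step, from the two molecules to the ring: what does the reaction energy come to at each of these levels? Our starting entry on the board is a -56.4 kcal/mol reaction energy in electronic energy between the separate, relaxed molecules of the two sides at B3LYP-D3(BJ)/def2-SVP in the gas phase. Beside it we write a -46.1 kcal/mol reaction energy in electronic energy between the separate, relaxed molecules of the two sides at B3LYP-D3(BJ)/def2-TZVP//B3LYP-D3(BJ)/def2-SVP in the gas phase and a -57.7 kcal/mol reaction energy in electronic energy between the separate, relaxed molecules of the two sides at M06-2X/6-311+G(d,p)//B3LYP-D3(BJ)/def2-SVP in the gas phase. The remaining entries are a -54.0 kcal/mol reaction energy in electronic energy between the separate, relaxed molecules of the two sides at M06-2X/def2-TZVP//B3LYP-D3(BJ)/def2-SVP in the gas phase, a -57.6 kcal/mol reaction energy in electronic energy between the separate, relaxed molecules of the two sides at PBE0-D3(BJ)/def2-TZVP//B3LYP-D3(BJ)/def2-SVP in the gas phase and a -54.2 kcal/mol reaction energy in electronic energy between the separate, relaxed molecules of the two sides at ωB97X-D/def2-TZVP//B3LYP-D3(BJ)/def2-SVP in the gas phase.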